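In `C[Si](C)(C)C[C:1](=[CH2:9])[CH2:6][O:3][C:8]#[N:2]>>C[Si](C)(C)C[C:1]([CH2:9][N:2]=[C:8]=[O:3])=[CH2:6]`, one bond has to be made and one has to be broken: N2-C9 forms and O3-C6 breaks. The step drawn here, read from left to right, is a [3,3]-sigmatropic rearrangement of an allylic cyanate or thiocyanate to an isocyanate or isothiocyanate. The reactant carries its cyanate unit on the methylene carbon C6: C6 is bonded to O3, O3 to C8, and C8 to N2 by a triple bond. C1 stands between C6 and the terminal methylene carbon C9, to which it is joined by a double bond. C1 also bears the trimethylsilylmethyl group, which passes through the step untouched. The atoms N2, C8, O3, C6, C1 and C9 make up an open chain in the reactant, and the new bond joins its two ends, N2 and C9. The drawn bonds along that chain change as well. C8-O3 rises to a double bond. C6-C1 rises to a double bond. C1-C9 drops to a single bond. The triple bond N2-C8 drops to a double bond. The product carries N2 between C9 and C8, with C8 doubly bonded to N2 and to O3, and C1 doubly bonded to C6. At the saddle point, the reacting atoms form a ring of six atoms.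

The saddle point and the minima on both sides were optimised at B3LYP-D3(BJ)/def2-SVP in the gas phase; every other level here is a single point on those geometries. How high is the barrier at the geometry's own level, and how far does the number differ at the other levels? Barriers are counted from the reactant at its lowest located minimum; unless something else is named they are given in electronic energy, in the gas phase, at B3LYP-D3(BJ)/def2-SVP.

One level keeps the basis set of the geometry's own level. Set against B3LYP-D3(BJ)/def2-SVP, PBE0-D3(BJ)/def2-SVP//B3LYP-D3(BJ)/def2-SVP raises the barrier, counted from the reactant at its lowest located minimum, by 3.4 kcal/mol, both in electronic energy in the gas phase. Two levels differ from it in both functional and basis set. On the same structures, set against B3LYP-D3(BJ)/def2-SVP, ωB97M-V/def2-TZVP//B3LYP-D3(BJ)/def2-SVP raises the barrier, counted from the reactant at its lowest located minimum, by 5.1 kcal/mol, both in electronic energy in the gas phase. For the remaining level, set against B3LYP-D3(BJ)/def2-SVP, ωB97X-D/6-311+G(d,p)//B3LYP-D3(BJ)/def2-SVP raises the barrier, counted from the reactant at its lowest located minimum, by 4.3 kcal/mol, both in electronic energy in the gas phase.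

Now the barriers themselves, in the same sequence of levels. The calculation arrives at a 14.9 kcal/mol barrier at B3LYP-D3(BJ)/def2-SVP in the gas phase, in electronic energy, above the reactant at its lowest located minimum. Next comes an 18.3 kcal/mol barrier at PBE0-D3(BJ)/def2-SVP//B3LYP-D3(BJ)/def2-SVP in the gas phase, in electronic energy, above the reactant at its lowest located minimum. The series continues with a 20.0 kcal/mol barrier at ωB97M-V/def2-TZVP//B3LYP-D3(BJ)/def2-SVP in the gas phase, in electronic energy, above the reactant at its lowest located minimum. It closes with a 19.2 kcal/mol barrier at ωB97X-D/6-311+G(d,p)//B3LYP-D3(BJ)/def2-SVP in the gas phase, in electronic energy, above the reactant at its lowest located minimum.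

What remains is the energy of the product, taken in the same sequence of levels. The calculation finds a -29.5 kcal/mol reaction energy at B3LYP-D3(BJ)/def2-SVP in the gas phase, in electronic energy, between the reactant and the product, each at its lowest located minimum. Next comes a -32.1 kcal/mol reaction energy at PBE0-D3(BJ)/def2-SVP//B3LYP-D3(BJ)/def2-SVP in the gas phase, in electronic energy, between the reactant and the product, each at its lowest located minimum. The series continues with a -26.5 kcal/mol reaction energy at ωB97M-V/def2-TZVP//B3LYP-D3(BJ)/def2-SVP in the gas phase, in electronic energy, between the reactant and the product, each at its lowest located minimum. It closes with a -29.1 kcal/mol reaction energy at ωB97X-D/6-311+G(d,p)//B3LYP-D3(BJ)/def2-SVP in the gas phase, in electronic energy, between the reactant and the product, each at its lowest located minimum.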